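Which bonds have to be made and which broken, and between which labelled atoms, in `[CH:1]#[N+:7][O-:9].CCO[C:2]1=[CH:5]C(=O)CCC1>>CCO[C@:2]12CCCC(=O)[C@H:5]1[O:9][N:7]=[CH:1]2`?

The step drawn here, read from left to right, is a 1,3-dipolar cycloaddition of a nitrile oxide to an alkene.

Two bonds form: C1-C2 and O9-C5. No bond breaks as drawn. C1-N7 drops to a double bond, and C2-C5 drops to a single bond. N7-O9 is drawn single on both sides.

What does the first reactant bring to these bonds? It is `[CH:1]#[N+:7][O-:9]`, a chain of three heavy atoms. C1 bears one hydrogen and is triply bonded to N7. N7 carries the formal positive charge, and O9, the terminal atom bonded to N7, carries the formal negative charge. There is no other substituent.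

What does the second reactant bring? It is `CCO[C:2]1=[CH:5]C(=O)CCC1`, a six-membered ring of carbon atoms that contains the double bond C2-C5. C2 bears the ethoxy group through its oxygen and is also bonded to a ring methylene group. C5 bears one hydrogen and is also bonded to the ketone carbon of the ring. The other three ring members are methylene groups.

Which end of one reactant meets which end of the other? C1 is joined to C2, the carbon that bears the ethoxy group, and O9 is joined to C5, the carbon bonded to the ketone carbon. At the transition state, the reacting atoms form a ring of five atoms.

What is new in the product, `CCO[C@:2]12CCCC(=O)[C@H:5]1[O:9][N:7]=[CH:1]2`? A five-membered ring of C1, N7, O9, C5 and C2 now shares the C2-C5 bond with the six-membered carbon ring, and the formal charges are gone. C2 bears the ethoxy group and no hydrogen, C5 bears O9 and its hydrogen, and C1 keeps its hydrogen.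

The geometries come from B3LYP-D3(BJ)/def2-SVP; the barriers, electronic energies in the gas phase, count from the separated molecules.

This step's barrier reads 20.9 kcal/mol at B3LYP-D3(BJ)/def2-SVP and 23.7 kcal/mol at B3LYP-D3(BJ)/def2-TZVP, a move by +2.8 kcal/mol.

In its class, 1,453 steps computed alike, the same change comes to +2.9 kcal/mol in the median and to between +2.1 kcal/mol and +4.0 kcal/mol in eight of ten: this step lies inside that span.

A next step of this class computed alike: its barrier at B3LYP-D3(BJ)/def2-SVP plus the class's median, give or take 1.1 kcal/mol, is what to expect at B3LYP-D3(BJ)/def2-TZVP: it held in eight of ten or more of these steps.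

On this step itself 20.9 kcal/mol with the median added gives 23.8 kcal/mol, 0.1 kcal/mol from the 23.7 kcal/mol at B3LYP-D3(BJ)/def2-TZVP: within that allowance.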